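Which groups sit on the reacting atoms of `c1ccc(/[CH:7]=[CH:9]\[CH2:5][N:2]=[N+:4]=[N-:1])nc1>>c1ccc([C@@H:7]([N:1]=[N+:4]=[N-:2])[CH:9]=[CH2:5])nc1`? On the left, C7 carries a pyridine ring, joined through the ring carbon next to the ring nitrogen, and one hydrogen. C5 is a methylene carbon that bears the azide group through N2. C9, between them, carries one hydrogen, and C9-C7 is a double bond of Z geometry, with the pyridine ring and C5 on the same side.

The step drawn here, read from left to right, is a [3,3]-sigmatropic shift of an allylic azide (Winstein rearrangement).

Which bonds change? N1-C7 forms and N2-C5 breaks. C9-C7 drops to a single bond, and C5-C9 rises to a double bond.

What becomes of the azide chain? In the reactant, N2 is its carbon-bound nitrogen and N1 its free end, with the formal negative charge. In the product, N1 is bound to C7, and N2 is the free end with that charge.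

What stands at the reacting carbons in the product? C7 is a stereocentre, drawn in one configuration, with four different groups: the pyridine ring, the azide group through N1, hydrogen and C9. C5 is a terminal methylene carbon, doubly bound to C9.

As its zero a barrier has the reactant at its lowest located minimum; every barrier here is an electronic energy at B3LYP-D3(BJ)/def2-SVP; no structure was relaxed in a solvent model: each such model acts on the gas-phase geometries as they are.

The barrier of this step is 26.5 kcal/mol in the gas phase, 25.5 kcal/mol in a conductor-like polarizable continuum model of toluene, and the shift is -1.0 kcal/mol.

Across the 140 steps counted in this class, the same change of medium shifts the barrier by -0.9 kcal/mol in the median, and by -1.4 kcal/mol to -0.4 kcal/mol in eight of ten; this step is one of the counted; it lies within that span.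

With a further step of the class in view, the estimate of the barrier in the conductor-like model of toluene is the value in the gas phase less 0.9 kcal/mol; that estimate has a margin of 0.5 kcal/mol, the farthest that the span runs from its median; no error of a continuum model is in that margin, only the spread of the shift; the margin of this class is larger than half of its median shift (0.5 kcal/mol against 0.9 kcal/mol): in eight of ten counted steps the barrier shifts the same way, by -1.4 kcal/mol at one end and -0.4 kcal/mol at the other.

On the present step 26.5 kcal/mol less 0.9 kcal/mol comes out at 25.6 kcal/mol; the calculation in the conductor-like model of toluene gives 25.5 kcal/mol; the two lie 0.1 kcal/mol apart, inside the margin; had nothing been taken off, 1.0 kcal/mol would lie between the two.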